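The bonds to make and break can be read straight off the drawn step: `CCC[C:9]#[N+:3][N-:2]/[C:1](OC)=[N:7]/C>>CCC[c:9]1[n:3][n:2][c:1](OC)[n:7]1C`. The step drawn here, read from left to right, is a ring closure of an N-imidoyl nitrile imine to a 4H-1,2,4-triazole. C9-N7 is the one bond to make, and no bond between the labelled atoms breaks outright. On the left stands a single open chain that carries a pair of formal charges, plus on N3 and minus on N2. C9, the carbon end of that chain, carries the propyl group and is tied to N3 by a triple bond. N7, the nitrogen at the other end, carries the methyl group and is tied to C1 by a double bond. C1 also carries the methoxy group. On the right stands a single molecule with no formal charges, a ring of five atoms closed by the new C9-N7 bond, running C9, N3, N2, C1, N7. The propyl group and the methyl group now stand on neighbouring ring atoms. Written with alternating single and double bonds, the ring has a double bond for C9-N3 in place of the triple bond of the chain. In that same drawing N2-C1 gains double-bond character, and C1-N7 drops to a single bond. The level is B3LYP-D3(BJ)/def2-SVP in the gas phase, for geometries and harmonic frequencies too; a reaction energy here is the product side's energy less the reactant side's, taken between the reactant and the product, each at its lowest located minimum; throughout this class one molecule becomes another. The correction of this step is +2.1 kcal/mol: its reaction energy is -49.9 kcal/mol in electronic energy and -47.8 kcal/mol with zero-point energy. The correction is a change in zero-point energy, the energy that every vibration keeps even at absolute zero: no molecule is gained or lost here, so the correction reflects stiffer or softer vibrations, not more or fewer of them. Leaving the class aside and counting all 17,607 computed steps in which one molecule becomes another, none larger than 26 non-hydrogen atoms, the middle one of the corrections is 0.0 kcal/mol; four in five stay between -0.9 kcal/mol and +1.9 kcal/mol; so the rule by the count of molecules reads, for a step of no known class: its electronic reaction energy unchanged, with 1.9 kcal/mol as the margin. Taken by itself, this class has 65 counted steps with a median correction of +2.4 kcal/mol, and +2.1 kcal/mol to +2.7 kcal/mol holds four in five; this step lies at the lower end of that range. To estimate the reaction energy with zero-point energy of a further step of this class, add 2.4 kcal/mol to its electronic reaction energy and allow a margin of 0.3 kcal/mol (how far that range reaches from its median: at least four in five of the counted steps stay within that margin); neither margin says how accurate a reaction energy is at this level: each measures the spread of the correction. Here the rule by the count of molecules leaves -49.9 kcal/mol as it stands, and the calculation gives -47.8 kcal/mol: a gap of 2.1 kcal/mol, outside that rule's margin of 1.9 kcal/mol. With the class's median instead, -49.9 kcal/mol plus 2.4 kcal/mol makes -47.5 kcal/mol, 0.3 kcal/mol away from the computed -47.8 kcal/mol, inside the class's margin of 0.3 kcal/mol; of the two the class's rule lands nearer. B3LYP-D3(BJ)/def2-SVP puts this step's electronic reaction energy too high: on the same geometries ωB97M-V/def2-TZVP gives -57.0 kcal/mol.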